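Bonds to make and break, by atom label, for `c1ccc([C:4](=[O:7])[N-:6][N+:3]#[C:5]c2ccccc2)cc1>>c1ccc(-[c:4]2[o:7][c:5](-c3ccccc3)[n:3][n:6]2)cc1`: C5-O7, N6-C4, C5-N3 and C4-O7.

The step drawn here, read from left to right, is a ring closure of an N-acyl nitrile imine to a 1,3,4-oxadiazole.

Note to self, left side: an open chain, with no ring apart from its two phenyl groups. Walking along it, a phenyl group sits on C4; C4 is double-bonded to O7 and single-bonded to N6; N6 is bonded to N3; N3 is triple-bonded to C5; and C5 carries the other phenyl group. N6 has a formal minus charge and N3 a formal plus, which leaves the molecule neutral overall. O7 has one neighbour here, C4. C5 has two neighbours, N3 and a phenyl carbon.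

Right side: one neutral molecule with no formal charges, built around a ring of five atoms, namely two carbons, two nitrogens and one oxygen. Each ring carbon has a phenyl group on it, and no ring atom has a hydrogen.

The single new bond is C5-O7, and it closes the ring. Nothing breaks as drawn: every neighbour an atom has on the left, it still has on the right. Writing the ring with alternating double bonds, C4-O7 drops to a single bond. N6-C4 rises to a double bond. C5-N3, triple on the left, drops to a double bond. O7 now sits between C4 and C5, and C5 has three neighbours.

The geometries come from B3LYP-D3(BJ)/def2-SVP and stay the same at both levels; the comparison is of electronic energies in the gas phase; a reaction energy is the difference between the reactant and the product, each at its lowest located minimum.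

This step's reaction energy reads -37.5 kcal/mol at M06-2X/def2-TZVP and -40.8 kcal/mol at ωB97M-V/def2-TZVP: a shift of -3.3 kcal/mol.

In this class, with 134 steps counted, the median shift is -3.3 kcal/mol, with eight of ten between -3.6 kcal/mol and -3.1 kcal/mol; among those counted, this step lies inside that span.

With a further step of this class in hand, its reaction energy at M06-2X/def2-TZVP less 3.3 kcal/mol stands for the one at ωB97M-V/def2-TZVP, with a margin of 0.3 kcal/mol (how far that span reaches from its median); the margin tells how well the one level can stand in for the other in this class, not how accurate either is.

On this step -37.5 kcal/mol less 3.3 kcal/mol gives -40.8 kcal/mol, which is the value computed at ωB97M-V/def2-TZVP to the tenth.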